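`COC(=O)[C@H:4]1[CH2:1][C:3](=O)[O:8]1`

C1-C4, O8-C3, C1-C3 and C4-O8 are the bonds to watch in `COC(=O)[C@H:4]1[CH2:1][C:3](=O)[O:8]1>>COC(=O)[CH:4]=[O:8].O=[C:3]=[CH2:1]`. As drawn, from left to right, this step is a [2+2] cycloreversion of a beta-lactone to a ketene and a carbonyl compound.

What stands on the left? One molecule, built on a four-membered ring. C4 carries a hydrogen and the methyl ester group, and it is the one stereocentre in the drawing. C1 carries two hydrogens. C3 carries the carbonyl oxygen of the lactone and is bonded to the ring oxygen O8.

What stands on the right? Two molecules. One is ketene, with C1 as its methylene end and C3 as its carbonyl carbon. The other is an aldehyde: C4 bears a hydrogen and the methyl ester group, and O8 is the aldehyde oxygen.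

Which bonds are gone, and which are new? C1-C4 breaks and O8-C3 breaks. C1-C3 rises to a double bond, and C4-O8 rises to a double bond. No pair of atoms apart on the left is bonded on the right.

One set of geometries, optimised at B3LYP-D3(BJ)/def2-SVP, serves both levels; a reaction energy is the difference between the separate, relaxed molecules of the two sides; all energies are electronic energies in the gas phase.

This step's reaction energy is 34.6 kcal/mol at B3LYP-D3(BJ)/def2-SVP and 28.7 kcal/mol at B3LYP-D3(BJ)/def2-TZVP; that is a shift of -5.9 kcal/mol.

In this class, with 167 steps counted, the shift has its median at -5.9 kcal/mol; -7.3 kcal/mol to -5.4 kcal/mol holds eight of ten; among those counted, this step lies inside that span.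

With a further step of this class in hand, the class's rule gives its reaction energy at B3LYP-D3(BJ)/def2-TZVP as the one at B3LYP-D3(BJ)/def2-SVP less 5.9 kcal/mol, give or take 1.4 kcal/mol, that span's farthest reach from its median; it is the shift's spread that the margin measures: how near either level comes to the true value is another matter.

Worked on this step, 34.6 kcal/mol less 5.9 kcal/mol makes 28.7 kcal/mol: the value at B3LYP-D3(BJ)/def2-TZVP, to the tenth.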